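`[H]/[C-:7]=[N+:6](\N)C(=C)C.[CH4:3]`

Three bonds carry this case: C7-H3 forms, C7-C3 forms, and C3-H3 breaks. The two partners are `[H]/[C-:7]=[N+:6](\N)C(=C)C`, in which C7 bears a formal negative charge beside the formally positive N6, and methane, written `[CH4:3]`. In the product `C=C(C)[N:6](N)[CH2:7][CH3:3]` the carbon C7 holds both the former H3 and the methyl carbon C3, which were joined to one another in methane. As drawn, then, C7 enters a bond of methane, and the three reacting atoms C7, C3 and H3 form a ring of three atoms at the transition state. The drawn structures also show C7-N6 as a double bond on the reactant side and a single bond on the product side. The amino group and the isopropenyl group on N6 appear unchanged on both sides of the equation.

The structures leave several matters open. Does the insertion pass through an intermediate, or is it a single event? Where along the path does the transition state lie? Which of the changing bonds has come further there? How high is the barrier, and how does its value depend on the level of theory?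

Two conventions are needed for the discussion. Bond orders are Wiberg bond orders in the IAO basis. As for the energies, what follows is electronic energy at B3LYP-D3(BJ)/def2-SVP in the gas phase wherever nothing else is named, with each barrier counted from the complex of the two partners.

On the question of an intermediate, the calculation gives a plain result: the path runs in one stage.

The path can then be followed from the reactant end. The quantities to watch are the distance from C7 to each of the two methane atoms and the state of the methane bond itself. The calculation finds that at 26% of the stretch of the path in which the bonds change the electronic energy at B3LYP-D3(BJ)/def2-SVP in the gas phase is 7.5 kcal/mol above the complex of the two partners, with C7-H3 at 1.72 Å (bond order 0.12), C7-C3 at 2.59 Å (0.11), C3-H3 at 1.11 Å (0.84).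

The next matter is the location of the saddle point. According to the calculation, the transition state comes at 63% of the stretch of the path in which the bonds change. In terms of the bonds themselves, judged by how far the bond changes have come, the transition state is late.

Whether the two new bonds at C7 stand equally at that point is a separate question. The calculation gives that C7-H3 is further along than C7-C3 at the transition state. The bond of methane can be set against the new carbon-carbon bond in the same way, and at the transition state, C7-C3 is less advanced than C3-H3. What the calculation shows here concerns the transition state alone.

The height of the saddle point is the remaining energetic question. The path's own level gives a barrier of 22.7 kcal/mol in electronic energy above the complex of the two partners at B3LYP-D3(BJ)/def2-SVP in the gas phase. A single-point evaluation on the same geometries gives a barrier of 30.2 kcal/mol in electronic energy above the complex of the two partners at ωB97M-V/def2-TZVP//B3LYP-D3(BJ)/def2-SVP in the gas phase. Both values refer to the same starting point, and the review of this case rests on these two numbers only.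

What remains is the product end of the path, where the interest lies in the separation of C3 from H3 and in the length still found between C7 and C3. There the calculation finds that at 97% of the stretch of the path in which the bonds change the electronic energy at B3LYP-D3(BJ)/def2-SVP in the gas phase is -11.8 kcal/mol above the complex of the two partners, with C7-H3 at 1.09 Å (bond order 0.95), C7-C3 at 2.12 Å (0.84), C3-H3 at 2.25 Å (0.00).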